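`CC(C)/[CH:1]=[S+:4]/[O-:7].COC[C:9](C)=[CH2:5]>>COC[C@:9]1(C)[C@@H:1](C(C)C)[S:4][O:7][CH2:5]1`

`CC(C)/[CH:1]=[S+:4]/[O-:7].CC[C:9](C)=[CH2:5]>>CC[C@@:9]1(C)[C@H:1](C(C)C)[S:4][O:7][CH2:5]1`

One class holds both reactions shown: taken from left to right as drawn, either one is a 1,3-dipolar cycloaddition of a sulfine (a thiocarbonyl oxide) to an alkene.

Both members have the same sulfine on the left-hand side, with an isopropyl group and a hydrogen on C1, a double bond C1-S4, and O7 on S4; S4 is drawn with a positive formal charge and O7 with a negative one. Its partner in each member is an alkene with a double bond C9-C5, in which C5 is a terminal methylene carbon and C9 carries a methyl group and one other group. The right-hand side of each member holds a single molecule, a saturated ring of five atoms that runs C1, S4, O7, C5, C9 and back to C1. Two bonds form: C1-C9 and O7-C5. The double bond C1-S4 drops to a single bond, and so does the double bond C9-C5. The formal charges on S4 and O7 are gone. The one group that is changed sits on C9: a methoxymethyl group in the methoxymethyl member, an ethyl group in the ethyl member. C9 is an atom whose bonds change, an alkene carbon on the left-hand side and a ring carbon bonded to C1 and C5 on the right-hand side, and the group stands on it on both sides. A methylene carbon joins either group to C9; that carbon bears a methoxy group in the methoxymethyl member and a methyl group in the ethyl member.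

For both members the reaction energy is taken between the separate, relaxed molecules of the two sides, right-hand side less left-hand side; structures are not part of the comparison: reactants and products are those optimised at B3LYP-D3(BJ)/def2-SVP for both levels; reaction energies are ranked with their signs, the more negative being the lower, and not ranked at 1.0 kcal/mol or less apart; gas phase and electronic energy are common to the four reaction energies. At B3LYP-D3(BJ)/def2-SVP, -43.0 kcal/mol is computed as the reaction energy of the methoxymethyl member, -39.7 kcal/mol as that of the ethyl member; the difference comes to 3.3 kcal/mol, and the lower value belongs to the methoxymethyl member. The reaction energies at ωB97M-V/def2-TZVP are -33.7 kcal/mol (the methoxymethyl member) and -31.5 kcal/mol (the ethyl member); the methoxymethyl member's reaction energy is the lower of the two, by 2.2 kcal/mol. Subtracting the methoxymethyl member's reaction energy from the ethyl member's gives the energy of a formal exchange: the ethyl member's reaction forwards, the methoxymethyl member's backwards. The methoxymethyl member's reaction energy shifts by +9.3 kcal/mol between B3LYP-D3(BJ)/def2-SVP and ωB97M-V/def2-TZVP; the ethyl member's shifts by +8.2 kcal/mol; the difference reads +3.3 kcal/mol at B3LYP-D3(BJ)/def2-SVP and +2.2 kcal/mol at ωB97M-V/def2-TZVP and so changes by 1.1 kcal/mol. For this class the count runs over 480 pairs, which draw on 376 reactions: this change of level shifts a reaction energy by 8.2 kcal/mol and the difference within a pair by 0.8 kcal/mol, median sizes; in eight pairs out of ten the difference changes by at most 1.7 kcal/mol; ranking is possible at B3LYP-D3(BJ)/def2-SVP for 374 pairs: at ωB97M-V/def2-TZVP the ranking comes out the same in 318, opposite in 3, too close to call in 53; that count includes this pair. On a further pair from this class, the difference at B3LYP-D3(BJ)/def2-SVP is kept as the estimate at ωB97M-V/def2-TZVP, with 1.7 kcal/mol either way covering eight cases out of ten; in 318 of the 374 ranked pairs the lower member stays the same; the 0.8 kcal/mol of a difference compares with 8.2 kcal/mol for a reaction energy on its own: at least double; what is measured is the change of level, not the error of either level. The rule, applied to this pair, misses by 1.1 kcal/mol, within the 1.7 kcal/mol allowed; the methoxymethyl member stays the lower member, at B3LYP-D3(BJ)/def2-SVP and at ωB97M-V/def2-TZVP.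

How often such an estimate holds was counted on some computed cases of the class; for further cases it may hold less often.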